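Let us put the two starting molecules on the board, `CC(C)[C@@]1(F)C=CC1=O` and `O=C1C=C[C@@]1(F)c1ccoc1`. Each is a four-membered ring with a ketone carbonyl and one ring double bond. We label the atoms as in `CC(C)[C@@:6]1(F)[CH:1]=[CH:4][C:9]1=O>>CC(C)/[C:6](F)=[CH:1]\[CH:4]=[C:9]=O`, and the 3-furyl member carries the same labels. C9 is the carbonyl carbon. C4 and C1 are the two carbons of the ring double bond, each with one hydrogen. C6 closes the ring between C1 and C9, and it carries a fluorine and the one group that differs: an isopropyl group in one member, a 3-furyl group in the other. The 3-furyl group is a five-membered ring holding one oxygen, joined through a carbon, while the isopropyl group is saturated.

Reading across the arrow, C9-C6 breaks. C9-C4 rises to a double bond, C1-C6 rises to a double bond, and C4-C1 drops to a single bond. The varied group stands directly on C6, an atom that loses a bond.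

What should that group do there? The forecaster reasoned that partial charge or radical character should develop at C6 as the ring bond stretches. The forecaster reasoned that the 3-furyl ring should overlap with the p orbital forming at C6 and spread that character out. The forecaster judged that an isopropyl group would offer no such conjugation. The forecaster assumed that the effect of the fluorine would cancel, since both members carry it. The forecaster concluded that the 3-furyl member would have the lower barrier, and it guessed a definite size for the gap.

Energies are given in electronic energy at ωB97M-V/def2-TZVP//B3LYP-D3(BJ)/def2-SVP in the gas phase, unless something else is named, and a barrier is counted from the minimum at the reactant end of the path. The blind forecast that the 3-furyl member would have the lower barrier holds: the barrier in electronic energy above the minimum at the reactant end of the path at ωB97M-V/def2-TZVP//B3LYP-D3(BJ)/def2-SVP in the gas phase for the 3-furyl member, 26.7 kcal/mol, is lower than that for the isopropyl member, 28.7 kcal/mol. On the size of the gap: the blind forecast of 3.0 kcal/mol for the gap by which the 3-furyl member would lie below the other, both barriers taken in electronic energy above the minimum at the reactant end of the path at ωB97M-V/def2-TZVP//B3LYP-D3(BJ)/def2-SVP in the gas phase, came out 1.0 kcal/mol too large, which counts as a hit. In the calculation, going from one member to the other, the barrier in electronic energy above the minimum at the reactant end of the path at ωB97M-V/def2-TZVP//B3LYP-D3(BJ)/def2-SVP in the gas phase of the 3-furyl member lies 2.0 kcal/mol below that of the isopropyl member.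

Now we look at the two transition states. The bond to ask about is the one on the substituted carbon: how long is C9-C6 in each member, and how much of its change has it made? By bond order is meant the Wiberg bond order in the IAO basis, at B3LYP-D3(BJ)/def2-SVP. At the saddle points, the two members are about the same in the C9-C6 distance and the share of its change in bond order that C9-C6 has made, all at the transition state. And where does each saddle point sit along the path? The transition state is central in both members.

Where does the step end? Turning to the products, the reaction energy in electronic energy between the minima at the two ends of the path at ωB97M-V/def2-TZVP//B3LYP-D3(BJ)/def2-SVP in the gas phase for the isopropyl member, -1.7 kcal/mol, is higher than that for the 3-furyl member, -4.0 kcal/mol.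

We write up one further pair of barriers beside these. The isopropyl member has a 25.0 kcal/mol barrier in electronic energy above the minimum at the reactant end of the path at B3LYP-D3(BJ)/def2-SVP in the gas phase for the isopropyl member. The 3-furyl member has a 22.0 kcal/mol barrier in electronic energy above the minimum at the reactant end of the path at B3LYP-D3(BJ)/def2-SVP in the gas phase for the 3-furyl member.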